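`CC[N+:6](C)([O-:3])[CH3:5]`

The reaction as drawn, with an ethyl group and two methyl groups on the nitrogen N6 and a single oxygen O3 beside them, is `CC[N+:6](C)([O-:3])[CH3:5]>>CC[N:6](C)[O:3][CH3:5]`.

A class here gathers steps in which the same bonds change; in this step a carbon-oxygen bond forms and a carbon-nitrogen bond breaks; its fellow members are steps that start from one molecule, from a public data set, recomputed here. The class takes in which changing bonds share an atom and leaves out all else in a structure; in size the members go up to 10 non-hydrogen atoms.

Which atoms carry a charge in the reactant? N6 has four bonds, three to carbon and one to O3, and it bears a formal positive charge. O3 is bonded to N6 alone and bears a formal negative charge. The molecule as a whole is neutral, an amine oxide with its two charges on neighbouring atoms.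

Which of the carbon groups on N6 takes part? It is a methyl group, whose carbon C5 carries three hydrogens and is bonded to N6 in the reactant.

Where does C5 go? C5-N6 breaks and C5-O3 forms in the same step. N6 and O3 are neighbours, so the methyl group passes from one atom to the atom next to it. One molecule goes in and one comes out.

What is new in the product? Both formal charges are gone: O3 now bears C5 as well as N6, N6 has three bonds, and the product is a neutral amine with a methoxy group on its nitrogen.

Geometries from B3LYP-D3(BJ)/def2-SVP; on them electronic energies in the gas phase, barriers from the minimum at the reactant end of the path.

This step's barrier reads 57.0 kcal/mol at B3LYP-D3(BJ)/def2-SVP and 60.2 kcal/mol at ωB97M-V/def2-TZVP, a move by +3.2 kcal/mol. The 145 steps of its class computed alike show +0.6 kcal/mol in the median for that change, eight of ten between -2.4 kcal/mol and +2.8 kcal/mol: this step lies over the upper end of that span. The class's median move, +0.6 kcal/mol, is smaller than the allowance, so it is the allowance that counts; the barrier at ωB97M-V/def2-TZVP of a next step computed alike is estimated by its barrier at B3LYP-D3(BJ)/def2-SVP with the class's median added, give or take 3.0 kcal/mol: it held in eight of ten or more of these steps. Taken as it is, this step's barrier at B3LYP-D3(BJ)/def2-SVP misses the one at ωB97M-V/def2-TZVP by 3.2 kcal/mol; the sum with the median, 57.6 kcal/mol, is 2.6 kcal/mol off, within the allowance; that allowance is the span's longer side from the median: a step can lie beyond the end nearer the median and within the allowance. The 145 steps counted include this step.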